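The diene `[CH2:7]=[CH:5]/[CH:3]=[CH:4]/C` has a methyl group on its end carbon C4, and the dienophile `[CH2:1]=[C:6](Cl)C=O` has a chlorine and a formyl group on C6. The step as drawn, `C/[CH:4]=[CH:3]/[CH:5]=[CH2:7].O=C[C:6](Cl)=[CH2:1]>>C[C@@H:4]1[CH:3]=[CH:5][CH2:7][CH2:1][C@:6]1(Cl)C=O`, closes a ring of six atoms: C7-C1 forms and C4-C6 forms. Inside the diene, C5-C3 rises to a double bond, while C3-C4, C7-C5 and C1-C6 each drop to a single bond. The second member starts from `[CH2:7]=[CH:5]/[CH:3]=[CH:4]/Cl`, with a chlorine on C4 in place of the methyl group, and meets the same dienophile. The varied group sits on an atom that gains a bond in the step.

From the structures one would expect the barrier to hang chiefly on how electron-rich the diene is and on the weight of its filled frontier orbital at C7. The forecaster reasoned that a methyl group on C4 would donate electrons and raise that filled orbital. A chlorine on C4 should donate a little through a lone pair, but it should also withdraw electrons strongly and lower the filled orbital. That diene would be a poorer partner for the dienophile. The forecaster concluded that the methyl member would have the lower barrier and that the electronic effect would dominate.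

Unless something else is named, an energy here is an electronic energy at ωB97M-V/def2-TZVP on geometries from B3LYP-D3(BJ)/def2-SVP in the gas phase and a barrier is counted from the separated molecules. The blind forecast that the methyl member would have the lower barrier holds: the barrier in electronic energy above the separated molecules at ωB97M-V/def2-TZVP//B3LYP-D3(BJ)/def2-SVP in the gas phase for the chloro member, 15.1 kcal/mol, is higher than that for the methyl member, 13.9 kcal/mol. In size, the barrier in electronic energy above the separated molecules at ωB97M-V/def2-TZVP//B3LYP-D3(BJ)/def2-SVP in the gas phase of the chloro member lies 1.2 kcal/mol above that of the methyl member. The blind forecast of 2.5 kcal/mol for the gap by which the methyl member would lie below the other, both barriers taken in electronic energy above the separated molecules at ωB97M-V/def2-TZVP//B3LYP-D3(BJ)/def2-SVP in the gas phase, came out 1.3 kcal/mol too large, which counts as a hit.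

The path of each member is endo, with the formyl group s-cis to the C1-C6 double bond and a ring of six reacting atoms at its transition state. By bond order is meant the Wiberg bond order in the IAO basis, by charge the IAO charge, at B3LYP-D3(BJ)/def2-SVP. The bond to ask about next is C4-C6, on the atom that bears the varied group, and then C7-C1. At the transition state of the methyl member, C7-C1 is further along than C4-C6, and C7-C1 is further along than C4-C6 at the transition state of the chloro member. The transition state is early in both members. The two members are about the same in the share of its change in bond order that C7-C1 has made, the share of its change in bond order that C4-C6 has made, the charge on C7, the charge on C1 and the charge on C6, all at the transition state. On C4 itself, the charge on C4 at the transition state of the chloro member, -0.14 e, is more negative than that at the transition state of the methyl member, -0.08 e. At the end of the step, the reaction energy in electronic energy between the separate, relaxed molecules of the two sides at ωB97M-V/def2-TZVP//B3LYP-D3(BJ)/def2-SVP in the gas phase for the methyl member, -46.3 kcal/mol, is higher than that for the chloro member, -48.1 kcal/mol. Finally, the barrier in electronic energy above the separated molecules at B3LYP-D3(BJ)/def2-SVP in the gas phase for the methyl member, 5.9 kcal/mol, and that for the chloro member, 6.7 kcal/mol, are about the same.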